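`[Pd+:3]<-1(<-[P:6](C)(C)C)(<-[P:5](C)(C)C)(<-[CH:1](C#N)=[CH2:4]1)[c:2]1c(CC)c(c(c(c1N)Br)CC)NC1=NCCN1`

The organic partner is a substituted benzene ring held on Pd3 through C2, and an alkene carrying a nitrile on C1 sits on the same metal through C1 and C4: `[Pd+:3]<-1(<-[P:6](C)(C)C)(<-[P:5](C)(C)C)(<-[CH:1](C#N)=[CH2:4]1)[c:2]1c(CC)c(c(c(c1N)Br)CC)NC1=NCCN1>>[Pd+:3]1(<-[P:6](C)(C)C)(<-[c:2]2(c(c(c(CC)c(NC3NCCN=3)c2CC)Br)N)[CH2:4][C@@H:1]1C#N)<-[P:5](C)(C)C`. The ring has an ethyl group on one neighbour of C2 and an amino group on the other. Going on from the amino group, the ring carries bromine, then a second ethyl group, then a nitrogen link to an imidazoline ring, and the next ring carbon holds the first ethyl group.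

What happens here is the shift of an aryl carbon from cationic palladium to a bound alkene. In the starting complex Pd3 bears two trimethylphosphine ligands. The complex is a cation with one charge, computed without a counterion. Both energies and geometries were computed with a neural network potential, OrbMol v2. In the drawing C2-C4 forms while Pd3-C4 breaks, Pd3-C2 loosens, Pd3-C1 goes from dative to single and C1-C4 drops from a double to a single bond. In the end drawing C1 keeps its nitrile and is joined to Pd3 and to C4.

The drawing leaves some matters open. Which ligand stands across the metal from each carbon? At the start C2 stands across Pd3 from P6, at the end C1 from P5, and no rearranged form was computed. How does the alkene lie against the other ligands at the start? The alkene starts near the plane of the other ligands, so no turn from an upright form is in the barrier. What becomes of C2 on Pd3 once the new bond is made? At the end C2 still fills a site on Pd3, and the drawing gives this looser hold as an arrow.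

Now the shape at the three points. C2-C4 passes from 2.60 Å through 2.11 Å at the saddle point to 1.53 Å. Pd3-C2 is 2.07 Å before the step and 2.13 Å in the transition structure. Pd3-C4 is 2.39 Å before the step, 2.38 Å at the saddle point and 2.74 Å after the step. On the alkene, C1-C4 comes to 1.41 Å in the transition structure, against 1.36 Å before the step and 1.53 Å after the step. Pd3-C1 goes from 2.18 Å at the saddle to 2.07 Å after the step. Among the phosphines, Pd3-P6 is 2.34 Å in the transition state, against 2.41 Å before the step and 2.25 Å after the step, and at the transition state Pd3-P5 reads 2.33 Å; it is 2.31 Å before the step and 2.38 Å after the step. Before the step the angle C2-Pd3-C1 is 102°, at the transition state 91°.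

OrbMol v2 approximates ωB97M-V/def2-TZVPD; a small network taught at this level on like steps corrected the electronic energies. The three points now take their energies. Numbers mean gas-phase electronic energy, measured from the first minimum. The forward step carries a barrier that comes to 2.1 kcal/mol. The barrier is that of a single starting conformer. The second minimum sits 21.8 kcal/mol below the first. From that minimum the path has 23.9 kcal/mol for the reverse step. In one direction, forward or back, the barrier is near the method's error.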